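Start with what is drawn. The substrate `FC(F)(F)[CH2:6][Br:4]` has a methylene carbon, C6, that carries two hydrogens, the bromine Br4 and, as its only carbon neighbour, a trifluoromethyl group. The other reactant is a bare chloride ion, `[Cl-:9]`. Cl9-C6 forms and C6-Br4 breaks, giving `FC(F)(F)CCl` and free bromide; the trifluoromethyl group itself comes through untouched.

From the structures alone, the forecaster pictured chloride coming in opposite to the leaving bromide. It reasoned that the three fluorines next door would repel the incoming anion, and it thought that their pull on C6 would not help the bonding to the two halogens. The forecaster expected a polar medium to hold the free chloride comfortably, which should add to the climb counted from separate partners. For the overall energy, the forecaster reasoned that the new carbon-chlorine bond should be the stronger of the two carbon-halogen bonds. It also expected part of that advantage to be paid back when chloride leaves the solvent and bromide enters it.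

Before any energy, the convention: unless something else is named, an energy here is an electronic energy at ωB97M-V/def2-TZVP on geometries from B3LYP-D3(BJ)/ma-def2-SVP (with p functions on hydrogen) in a conductor-like polarizable continuum model of acetonitrile, and a barrier is counted from the separated molecules; the geometries were optimised in that medium too. For this halide exchange the calculation finds a barrier in electronic energy above the separated molecules at ωB97M-V/def2-TZVP//B3LYP-D3(BJ)/ma-def2-SVP (with p functions on hydrogen) in a conductor-like polarizable continuum model of acetonitrile that comes to 25.6 kcal/mol. On the height of the climb: the blind forecast of 25.0 kcal/mol for the barrier in electronic energy above the separated molecules at ωB97M-V/def2-TZVP//B3LYP-D3(BJ)/ma-def2-SVP (with p functions on hydrogen) in a conductor-like polarizable continuum model of acetonitrile was 0.6 kcal/mol too low, which counts as a hit. The two sides of the equation are linked by a -6.3 kcal/mol reaction energy in electronic energy between the separate, relaxed molecules of the two sides at ωB97M-V/def2-TZVP//B3LYP-D3(BJ)/ma-def2-SVP (with p functions on hydrogen) in a conductor-like polarizable continuum model of acetonitrile. The blind forecast of -6.0 kcal/mol for the reaction energy in electronic energy between the separate, relaxed molecules of the two sides at ωB97M-V/def2-TZVP//B3LYP-D3(BJ)/ma-def2-SVP (with p functions on hydrogen) in a conductor-like polarizable continuum model of acetonitrile was 0.3 kcal/mol too high, which counts as a hit.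

That barrier is one of several correct ways to quote this saddle point. Which starting point is meant? Chloride and the bromide can first settle into a complex, and from that zero the same saddle point shows a barrier in electronic energy above the complex of the two partners at ωB97M-V/def2-TZVP//B3LYP-D3(BJ)/ma-def2-SVP (with p functions on hydrogen) in a conductor-like polarizable continuum model of acetonitrile that comes to 28.9 kcal/mol. At the geometry's own level, counted from the complex of the two partners the barrier in electronic energy at B3LYP-D3(BJ)/ma-def2-SVP (with p functions on hydrogen) in a conductor-like polarizable continuum model of acetonitrile is 2.3 kcal/mol higher than counted from the separated molecules. The depth of the complex is no sharp number here: in a double-zeta basis close partners borrow each other's basis functions, and that lowers both the complex and the transition state by a few kcal/mol against the separated molecules.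

Next comes the choice of method, with the structures left as they are: on the geometries optimised at B3LYP-D3(BJ)/ma-def2-SVP (with p functions on hydrogen), the saddle point's and those of the minima on both sides, the barrier in electronic energy above the separated molecules in a conductor-like polarizable continuum model of acetonitrile comes to 23.3 kcal/mol at B3LYP-D3(BJ)/ma-def2-SVP (with p functions on hydrogen), 25.1 kcal/mol at M06-2X/def2-TZVP, 28.4 kcal/mol at ωB97X-D/def2-TZVP and 25.6 kcal/mol at ωB97M-V/def2-TZVP.

The surrounding medium is the remaining item. In the computed comparison, going from the gas phase to a conductor-like polarizable continuum model of dichloromethane at B3LYP-D3(BJ)/ma-def2-SVP (with p functions on hydrogen), both on the geometries optimised in a conductor-like polarizable continuum model of acetonitrile, in electronic energy, raises the barrier, counted from the separated molecules, by 23.7 kcal/mol. For the medium of the geometries, going from the gas phase to a conductor-like polarizable continuum model of acetonitrile at B3LYP-D3(BJ)/ma-def2-SVP (with p functions on hydrogen), both on the geometries optimised in a conductor-like polarizable continuum model of acetonitrile, in electronic energy, raises the barrier, counted from the separated molecules, by 26.0 kcal/mol. With the third continuum, going from the gas phase to a conductor-like polarizable continuum model of water at B3LYP-D3(BJ)/ma-def2-SVP (with p functions on hydrogen), both on the geometries optimised in a conductor-like polarizable continuum model of acetonitrile, in electronic energy, raises the barrier, counted from the separated molecules, by 26.4 kcal/mol.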